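`C[C:9]1=[C:3](c2ccc(C#N)cc2)[N:6](C)[C:7](=[O:5])[C:8]1=O`

N6-C7 and C7-C8 are the two bonds that have to break in `C[C:9]1=[C:3](c2ccc(C#N)cc2)[N:6](C)[C:7](=[O:5])[C:8]1=O>>C[C:9](/[C:3](c1ccc(C#N)cc1)=[N:6]/C)=[C:8]=O.[C-:7]#[O+:5]`, and no new bond has to form between separate atoms. The step drawn here, read from left to right, is a loss of carbon monoxide from a pyrrole-2,3-dione to an imidoylketene.

The reactant is a five-membered ring built from C9, C3, N6, C7 and C8. N6 is the one nitrogen of the ring; it carries a methyl group and is bonded to C3 and to C7. C7 is a carbonyl carbon with O5 as its oxygen, and its other ring neighbour is C8, a second carbonyl carbon, whose oxygen has no label. The ring therefore holds two adjacent carbonyl groups. C8 is also bonded to C9, which bears a methyl group and is joined to C3 by a double bond. C3 bears a phenyl ring with a cyano group in the para position.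

C7 is the ring atom that departs: N6-C7 and C7-C8 break, and C7 leaves with O5 as carbon monoxide, a molecule of two atoms. C7-O5 rises to a triple bond. N6-C3 rises to a double bond, C8-C9 rises to a double bond, and C9-C3 drops to a single bond. The ring is open in the organic product. New in this chain is the ketene unit at C8, which now bears two double bonds, one to C9 and one to its oxygen, and the double bond between C3 and N6, which leaves N6 bonded to C3 and its methyl carbon alone.

Gas phase, electronic energies, barriers from the reactant at its lowest located minimum; the geometries come from B3LYP-D3(BJ)/def2-SVP. 50.0 kcal/mol at B3LYP-D3(BJ)/def2-SVP, 47.2 kcal/mol at ωB97M-V/def2-TZVP: this step's barrier moves by -2.8 kcal/mol between the two. In its class, 125 steps computed alike, the same change comes to -2.7 kcal/mol in the median and to between -3.6 kcal/mol and -1.7 kcal/mol in eight of ten: this step lies inside that span. Add the class's median to a barrier at B3LYP-D3(BJ)/def2-SVP: in eight of ten or more of these steps the sum lay within 1.0 kcal/mol of the barrier at ωB97M-V/def2-TZVP; on a next step of the class allow for as much. For this step the sum is 47.3 kcal/mol and the barrier at ωB97M-V/def2-TZVP 47.2 kcal/mol: 0.1 kcal/mol apart, within the allowance; taken as it is, the barrier at B3LYP-D3(BJ)/def2-SVP misses that at ωB97M-V/def2-TZVP by 2.8 kcal/mol; this step is one of the 125 steps counted.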